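The bonds to make and break carry their labels in `n1occc1-c1cc(-c2n[c:3]([O-:6])c(F)c(n2)C)nn1Cc1ccccc1F.[CH3:5][Cl:2]>>c1(C)c([c:3](nc(n1)-c1cc(-c2nocc2)n(n1)Cc1c(cccc1)F)[O:6][CH3:5])F.[Cl-:2]`: O6-C5 forms and C5-Cl2 breaks. The change drawn is a substitution of halide by an aryloxide. In the reactants O6 bears the formal negative charge and is bonded to C3, a carbon of the pyrimidine ring, next to the ring carbon that bears fluorine. C5 is the methyl carbon of the chloromethane, bonded to Cl2. In the products O6 is bonded to C5, and Cl2 stands alone as chloride.

Now, how high is this step? We have one saddle point on the board, and the question splits in two. Which kind of energy do we quote, and from where do we count it?

Let us fix our terms: barriers start from the separate molecules, in gas-phase electronic energy, save where noted. Behind both energies and geometries stands OrbMol v2, a neural network potential. The calculation puts the saddle point at a 6.0 kcal/mol barrier in electronic energy above the separate molecules. The path began from one initial conformer.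

Next we leave the bare electronic energy for the free energy. Treating low modes after Grimme means giving each vibration an entropy between that of a harmonic oscillator and that of a free rotor, closer to the rotor the softer the vibration, while zero-point energy and enthalpy stay harmonic. Free energy (low modes treated after Grimme, 298 K, 1 atm) instead of electronic energy raises the barrier counted from the separated molecules by 12.7 kcal/mol. What stands on the board now is an 18.7 kcal/mol barrier in free energy above the isolated molecules.

From where is the barrier counted? Two partners offer us two zeros: the molecules apart, and the pair that they form. The other zero brings a 17.4 kcal/mol barrier in electronic energy above the complex of both partners. Counting from the two partners' complex instead of the separated molecules puts 11.4 kcal/mol on the electronic barrier. Asked of the free energy, that zero brings a 19.1 kcal/mol barrier in free energy above the complex of the two partners. The potential stands in for ωB97M-V with def2-TZVPD.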